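In `C[N+:8](C)([C@@H:7](C1CC1)[CH:4]=[CH2:5])[O-:6]>>C[N:8](C)[O:6][CH2:5]/[CH:4]=[CH:7]\C1CC1` you have two bonds to account for: C5-O6 has to be made and C7-N8 has to be broken. The step drawn here, read from left to right, is a [2,3]-Meisenheimer rearrangement of an allylic amine oxide. What do you see in the reactant? N8 carries a formal positive charge and O6, bonded to it, a formal negative charge. N8 also bears two methyl groups, and its fourth bond runs to C7. And what sits on C7? You find one hydrogen, a cyclopropyl group with its ring of three carbons, and a vinyl group made of C4 and C5, with C5 as the methylene end. C7 is a stereocentre. Now read the labelled atoms as a chain: C5, C4, C7, N8, O6. The new bond joins the two ends of that chain. What does the product look like? It carries no formal charge, and O6 links N8 to C5. C5-C4 drops to a single bond, and C4-C7 rises to a double bond. That double bond is drawn cis, with C5 and the cyclopropyl group on the same side. A solvent model enters by single points alone, on the geometries optimised in the gas phase; every barrier is taken from the reactant at its lowest located minimum; one level serves throughout, B3LYP-D3(BJ)/def2-SVP, and the energies are electronic. For this step a barrier of 13.3 kcal/mol in the gas phase stands beside one of 17.4 kcal/mol in a conductor-like polarizable continuum model of acetonitrile, a shift of +4.1 kcal/mol with the change of medium. Looking at all 91 counted steps of this class, the median of the shifts is +4.3 kcal/mol, and +2.1 kcal/mol to +5.6 kcal/mol is the span of eight in ten; this step is one of the counted; it lies within that span. For a further step that belongs to this class, the estimate of the barrier in the conductor-like model of acetonitrile is the value in the gas phase plus 4.3 kcal/mol, plus or minus 2.2 kcal/mol, the farthest that the span runs from its median; that margin is on the change of medium alone; the margin of this class is larger than half of its median shift (2.2 kcal/mol against 4.3 kcal/mol): in eight of ten counted steps the barrier shifts the same way, by +2.1 kcal/mol at one end and +5.6 kcal/mol at the other, so the class gives the direction and not the size. On the present step 13.3 kcal/mol plus 4.3 kcal/mol comes out at 17.6 kcal/mol, and the calculation in the conductor-like model of acetonitrile has 17.4 kcal/mol, so that 0.2 kcal/mol lies between the two, inside the margin; without the 4.3 kcal/mol of the rule the gap is 4.1 kcal/mol. B3LYP-D3(BJ)/def2-SVP puts this step's gas-phase barrier too low: on the same geometries ωB97M-V/def2-TZVP gives 24.9 kcal/mol.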